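In `CC(C)[CH:8]=[C:6]=O.COC(=O)OC[CH:4]=[O:5]>>COC(=O)OC[C@H:4]1[C@H:8](C(C)C)[C:6](=O)[O:5]1` two bonds have to be made: C8-C4 forms and C6-O5 forms. Nothing is drawn as breaking outright. Two double bonds give way instead: C8-C6 drops to a single bond, and C4-O5 drops to a single bond. C8 carries the isopropyl group. C6 keeps its own oxygen as the carbonyl of the product. C4 is the aldehyde carbon, joined through a methylene group to the carbonate. I walk round the product from C4 to C8, from C8 to C6, from C6 to O5 and from O5 back to C4, so a four-membered ring closes.

The step drawn here, read from left to right, is a [2+2] cycloaddition of a ketene with a carbonyl compound to a beta-lactone.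

Now I turn to the energies. The saddle point and the minima on both sides were optimised at B3LYP-D3(BJ)/def2-SVP. Every other level here is a single point on those geometries. My questions are plain. What does each other level do to the barrier? How high is the barrier at each level? And what is the reaction energy at each one?

Barriers are counted from the separated molecules; unless something else is named they are given in electronic energy, in the gas phase, at B3LYP-D3(BJ)/def2-SVP.

I take the shifts now, one level at a time. Going from B3LYP-D3(BJ)/def2-SVP to M06-2X/6-311+G(d,p)//B3LYP-D3(BJ)/def2-SVP, in electronic energy in the gas phase, raises the barrier, counted from the separated molecules, by 5.8 kcal/mol. Next I keep the same method and change the basis set. Going from B3LYP-D3(BJ)/def2-SVP to M06-2X/6-31G(d)//B3LYP-D3(BJ)/def2-SVP, in electronic energy in the gas phase, raises the barrier, counted from the separated molecules, by 2.9 kcal/mol.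

With the shifts written down, I move to the barriers themselves, in the same order of levels. For the saddle point as optimised, the calculation gives a barrier of 16.9 kcal/mol in electronic energy above the separated molecules at B3LYP-D3(BJ)/def2-SVP in the gas phase. One single point on that saddle point yields a barrier of 22.7 kcal/mol in electronic energy above the separated molecules at M06-2X/6-311+G(d,p)//B3LYP-D3(BJ)/def2-SVP in the gas phase. The remaining one yields a barrier of 19.8 kcal/mol in electronic energy above the separated molecules at M06-2X/6-31G(d)//B3LYP-D3(BJ)/def2-SVP in the gas phase.

That leaves the far end of the path, the four-membered ring product against the two starting molecules. I keep the same order of levels again. I start from a reaction energy in electronic energy between the separate, relaxed molecules of the two sides at B3LYP-D3(BJ)/def2-SVP in the gas phase that comes to -38.3 kcal/mol. Then I write down a reaction energy in electronic energy between the separate, relaxed molecules of the two sides at M06-2X/6-311+G(d,p)//B3LYP-D3(BJ)/def2-SVP in the gas phase that comes to -36.6 kcal/mol. The remaining level returns a reaction energy in electronic energy between the separate, relaxed molecules of the two sides at M06-2X/6-31G(d)//B3LYP-D3(BJ)/def2-SVP in the gas phase that comes to -42.7 kcal/mol.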